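Two bonds have to be made in `CC(=O)/[CH:1]=[N+:4](/C)[O-:6].FC(F)(F)[CH:8]=[CH2:9]>>CC(=O)[C@@H:1]1[N:4](C)[O:6][C@@H:8](C(F)(F)F)[CH2:9]1`, C1-C9 and O6-C8, while C1-N4 and C9-C8 each drops to a single bond. The step drawn here, read from left to right, is a 1,3-dipolar cycloaddition of a nitrone to an alkene. The nitrone, `CC(=O)/[CH:1]=[N+:4](/C)[O-:6]`, supplies three of the reacting atoms: C1, N4 and O6 form a chain, with C1 doubly bonded to N4 and N4 singly bonded to O6. N4 carries the formal plus charge and O6 the formal minus charge. Beyond these, C1 bears one hydrogen and an acetyl group, joined through its carbonyl carbon, and N4 bears a methyl group. The alkene, `FC(F)(F)[CH:8]=[CH2:9]`, supplies the other two reacting atoms, C8 and C9. C8 bears one hydrogen and a trifluoromethyl group, and C9 is a methylene end with two hydrogens. The labels fix how the ends pair up: C1, the carbon with the acetyl group, joins the methylene end C9, and O6 joins C8, the carbon with the trifluoromethyl group. The transition state of this step is endo, with the acetyl carbonyl group s-trans to the C1-N4 double bond, and in it the reacting atoms form a ring of five. The product, `CC(=O)[C@@H:1]1[N:4](C)[O:6][C@@H:8](C(F)(F)F)[CH2:9]1`, is a neutral molecule with a new ring of five atoms, closed by the bonds C1-C9 and O6-C8. In that ring, C1 bears the acetyl group and one hydrogen, C8 bears the trifluoromethyl group and one hydrogen, and N4 bears the methyl group. C1 and C8 are stereocentres in the drawn product. The geometries come from B3LYP-D3(BJ)/def2-SVP; the barriers, electronic energies in the gas phase, count from the separated molecules. This step's barrier is 6.6 kcal/mol at B3LYP-D3(BJ)/def2-SVP and 11.7 kcal/mol at ωB97M-V/def2-TZVP: it moves by +5.1 kcal/mol. In its class, 299 steps computed alike, the same change comes to +5.3 kcal/mol in the median and to between +4.1 kcal/mol and +6.8 kcal/mol in eight of ten: this step lies inside that span. Add the class's median to a barrier at B3LYP-D3(BJ)/def2-SVP: in eight of ten or more of these steps the sum lay within 1.5 kcal/mol of the barrier at ωB97M-V/def2-TZVP; on a next step of the class allow for as much. For this step too the sum came within the allowance: 11.9 kcal/mol, 0.2 kcal/mol from its barrier at ωB97M-V/def2-TZVP.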